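The bonds to be made and broken in `O=[C:6](O)[O:2]N[CH:5]=[CH2:3]>>O=[C:6](O)[CH2:3][CH:5]1N[O:2]1` lie among C6, C3, C5 and O2. The bonds that change in this step: a carbon-carbon bond forms, a carbon-oxygen bond forms, a carbon-oxygen bond breaks and a carbon-carbon double bond becomes a single bond; the members of its class, steps that start from one molecule, drawn from a public data set and recomputed here, share this pattern. For the class it counts which bonds change and which of them share an atom, nothing else in the molecule; no member has more than 10 non-hydrogen atoms. The reactant is a monoester of carbonic acid: C6 is the carbonyl carbon, and it bears a doubly bonded oxygen, a hydroxyl group and O2. O2 links C6 to a nitrogen that carries one hydrogen, and that nitrogen is attached to C5. C5 bears one hydrogen and is the inner carbon of a vinyl group; C3, with two hydrogens, is the methylene end of that group. The reactant is an open chain and contains no ring. C6-O2 breaks, which detaches the carbonyl carbon from O2, and C6-C3 forms, which places that carbon on the methylene end. C5-O2 forms, and C5-C3 drops to a single bond. The new ring in the product has three members: C5, the nitrogen and O2. C5 is now a ring carbon with one hydrogen and a side chain that begins at C3; C3 is a methylene group between C5 and C6, and C6 heads a carboxylic acid group. Both barriers are electronic energies in the gas phase, counted from the minimum at the reactant end of the path, on geometries from B3LYP-D3(BJ)/def2-SVP. At B3LYP-D3(BJ)/def2-SVP this step's barrier is 69.9 kcal/mol, at ωB97M-V/def2-TZVP 67.7 kcal/mol: a move by -2.2 kcal/mol. The class's own record, 125 steps computed alike: a median move of +0.1 kcal/mol, eight of ten from -1.9 kcal/mol to +3.1 kcal/mol: this step lies under the lower end of that span. In the median the class hardly moves, by +0.1 kcal/mol: what matters is the allowance; for a next step of this class computed alike, add the class's median to its barrier at B3LYP-D3(BJ)/def2-SVP and allow 3.0 kcal/mol either way for the barrier at ωB97M-V/def2-TZVP: it held in eight of ten or more of these steps. Left as it stands, this step's 69.9 kcal/mol at B3LYP-D3(BJ)/def2-SVP lies 2.2 kcal/mol from its barrier at ωB97M-V/def2-TZVP; with the median added the sum reads 70.0 kcal/mol and misses by 2.3 kcal/mol: within the allowance; on this step the median added makes the miss larger, not smaller; the allowance is the longer of the span's two sides from the median, so a step beyond the end nearer the median can still lie within the allowance. The 125 steps counted include this step.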